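The case is best read from the chain of atoms that joins the two oxygens. In the reactant, `CC[C:2](=[O:9])/[C:4](F)=[C:3](/C)[O:1][SiH:7](C)C`, the silicon atom Si7 is bound to O1 and carries one hydrogen and two methyl groups. O1 sits on C3, which bears a methyl group and is joined to C4 by a double bond. C4 carries the fluorine and is bonded to C2. C2 carries the ethyl group and is the carbonyl carbon, double-bonded to O9. The two oxygens thus stand at opposite ends of the chain O1, C3, C4, C2, O9, one with the silyl group and one without it. In the product, `CC/[C:2]([O:9][SiH:7](C)C)=[C:4](\F)[C:3](C)=[O:1]`, Si7 stands on O9, the double bond of the chain lies between C2 and C4, and C3 and O1 make up the carbonyl group. O9-Si7 forms and O1-Si7 breaks. C2-C4 and C3-O1 each rise to a double bond, while O9-C2 and C4-C3 each drop to a single bond. The ethyl group, the methyl group and the fluorine stay on their carbons.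

As drawn, from left to right, this step is a 1,5-shift of a silyl group between the two oxygens of a silyl enol ether of a 1,3-dicarbonyl compound.

From these structures the forecaster expected silicon to pass from O1 to O9 with both oxygens bound to it at once, and mistakenly put both the incoming and the outgoing oxygen in apical positions, though the ring they close with silicon holds them cis to each other. The forecaster reasoned that the making and the breaking bond would be strongly coupled, and that neither should run clearly ahead of the other. The forecaster expected a single stage through one transition state. The forecaster reasoned that reactant and product were the same kind of molecule, an enol silyl ether conjugated to a ketone. The two ends should differ in which oxygen carries the silyl group and in whether ethyl or methyl stands next to the ketone. It concluded that the transition state should lie near the midpoint of the path. The forecaster reasoned that the fluorine on C4 would act on both oxygens about equally, and that it should raise the barrier slightly. The forecaster reasoned that silicon would expand its coordination readily, and that this ease should set the height of the barrier.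

The path can now be followed from its reactant end. For the energies that come next, unless something else is named, an energy here is an electronic energy at B3LYP-D3(BJ)/def2-SVP in the gas phase, and a barrier is counted from the minimum at the reactant end of the path. For the bonds, by bond order is meant the Wiberg bond order in the IAO basis.

The pair of contacts to watch is the one that silicon makes with O9 and O1. 26% into the stretch of the path in which the bonds change, the electronic energy at B3LYP-D3(BJ)/def2-SVP in the gas phase stands at 6.4 kcal/mol above the minimum at the reactant end of the path; O9-Si7 is 2.18 Å long (bond order 0.25), O1-Si7 is 1.79 Å long (0.61).

Where on this stretch does the transition state lie? The transition state lies at 48% of the stretch of the path in which the bonds change. How do the two bonds to silicon stand at that saddle point? 48% into the stretch of the path in which the bonds change, the electronic energy at B3LYP-D3(BJ)/def2-SVP in the gas phase stands at 9.3 kcal/mol above the minimum at the reactant end of the path; O9-Si7 is 1.94 Å long (bond order 0.45), O1-Si7 is 1.92 Å long (0.45).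

The height of the saddle point is the next matter. The calculation arrives at a barrier in electronic energy above the minimum at the reactant end of the path at B3LYP-D3(BJ)/def2-SVP in the gas phase that comes to 9.3 kcal/mol. Beside it stands a barrier in electronic energy above the minimum at the reactant end of the path at ωB97M-V/def2-TZVP//B3LYP-D3(BJ)/def2-SVP in the gas phase that comes to 9.8 kcal/mol. On the height of the climb, the blind forecast of 22.0 kcal/mol for the barrier in electronic energy above the minimum at the reactant end of the path at B3LYP-D3(BJ)/def2-SVP in the gas phase came out 12.7 kcal/mol too high. The blind forecast that the transition state would be central holds: judged by how far the bond changes have come, the transition state is central.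

The shape of the path comes next. The forecast that the path would run in one stage does not hold: the path runs in two stages through a single transition state, with no minimum between them.

What does each of the two bonds at silicon do along the stretch? O9-Si7 is half changed at 40% of the stretch of the path in which the bonds change, and O1-Si7 is half changed at 57% of that stretch. As for the sequence of the two bonds, the blind forecast that the two bonds would change together along the path has the numbers leaning against it: they put O9-Si7 ahead of O1-Si7, though not by enough on every measure for a firm call.

One more point remains to inspect, the one that closes the stretch in which the bonds change. 100% into the stretch of the path in which the bonds change, the electronic energy at B3LYP-D3(BJ)/def2-SVP in the gas phase stands at 2.3 kcal/mol above the minimum at the reactant end of the path; O9-Si7 is 1.73 Å long (bond order 0.68), O1-Si7 is 2.60 Å long (0.09). Over the whole step the calculation places a reaction energy in electronic energy between the minima at the two ends of the path at B3LYP-D3(BJ)/def2-SVP in the gas phase that comes to 0.4 kcal/mol.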